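Read the drawing with me: `c1(c(OC[CH:8]=[CH2:2])[c:1]cc(C#N)c1)-c1nc2c(c(n1)NCc1ncccn1)cccc2>>n1c(nc(NCc2ncccn2)c2c1cccc2)-c1cc(C#N)c[c:1]2c1OC[C@@H:8]2[CH2:2]`. What sits on the reacting atoms? C1 is a bare ring carbon that carries the radical, and it stands next to the ring carbon bearing the ether oxygen. The allyl group hangs from that oxygen. C8 is its inner alkene carbon, joined to the oxygen through a methylene group, and C2 is its terminal carbon. The same ring also carries a cyano group and a two-ring nitrogen substituent.

Which bonds have to change? C8-C1 forms, and C2-C8 turns into a single bond. In the product, C2 is a methylene end on C8, outside the new ring. What happens here is an attack of an aryl radical on an allyl group that makes a five-membered ring.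

What would someone predict from the drawing alone? The forecaster reasoned that aryl radicals were among the most reactive carbon radicals, and it argued that the new carbon-carbon bond should be much stronger than the alkene pi bond given up. Such a step should be strongly exothermic, with an early transition state. The forecaster assumed that freezing the soft rotations of the allyl chain would cost free energy on top of the electronic barrier. The forming bond C8-C1 was expected to remain long at an early transition state, and the tether should shorten it slightly.

Now to the geometry. The alkene gives you the reference, with C2-C8 measuring 1.32 Å at the start of the path. How long is the new bond at the transition state? You find a C8-C1 separation of 2.34 Å at the saddle, alongside C2-C8 measuring 1.34 Å at the saddle. The forecast of 2.33 Å for C8-C1 ended up 0.01 Å too short. Compare C8-C1 measuring 1.52 Å at the product end of the path, alongside C2-C8 measuring 1.48 Å at the end of the path.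

What is the barrier? Gas-phase free energy (298 K and 1 atm, Grimme's treatment of low modes) is meant, measured from the path's first minimum. Geometries and energies are those of OrbMol v2, which is a neural network potential. For this closure you get a 3.2 kcal/mol barrier. The blind forecast of 6.5 kcal/mol for the barrier came out 3.3 kcal/mol too high. And the energy of the whole step? The computation finds a -34.5 kcal/mol reaction energy between the two end minima. The barrier rests on a single starting conformer. The potential imitates ωB97M-V/def2-TZVPD.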